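In `C/[CH:2]=[CH:7]/[CH:4]=[CH:6]/C.COC(=O)C[CH:5]=[O:9]>>COC(=O)C[C@@H:5]1[C@H:2](C)[CH:7]=[CH:4][C@H:6](C)[O:9]1`, the two ends of the carbon chain, C2 and C6, each carry a methyl group, and the inner carbons C7 and C4 carry hydrogen alone. The aldehyde carbon C5 bears one hydrogen and a methylene group, and that methylene group links it to the methyl ester. O9 is the aldehyde oxygen and carries no substituent. Comparing the two sides of the arrow, C2-C5 and C6-O9 are the two new bonds, and they close a six-membered ring in the drawn product. C7-C4 rises to a double bond, while C2-C7, C4-C6 and C5-O9 each drop to a single bond. In that ring, C2 and C5 are neighbours and both bear substituents, and O9 lies between C5 and C6. As drawn, from left to right, this step is a hetero-Diels-Alder reaction of a diene with a heterodienophile. The saddle point and the minima on both sides were optimised at B3LYP-D3(BJ)/def2-SVP, and at the saddle point the reacting atoms form a ring of six atoms with an endo shape. How high does that saddle point stand at the level of its own geometry? How much energy separates the two sides of the arrow? What do other levels give for these two quantities on the same structures, and how far do their barriers differ? The setting, unless another is named: electronic energy, B3LYP-D3(BJ)/def2-SVP, the gas phase, with a barrier measured from the separated molecules. For the step as optimised, the calculation gives a 17.5 kcal/mol barrier at B3LYP-D3(BJ)/def2-SVP in the gas phase, in electronic energy, above the separated molecules. For the two sides of the arrow, it yields a reaction energy of -27.1 kcal/mol at B3LYP-D3(BJ)/def2-SVP in the gas phase, in electronic energy, between the separate, relaxed molecules of the two sides. The next level exchanges the functional and retains the basis set, as a single point on the same structures. This single point gives a 15.7 kcal/mol barrier at PBE0-D3(BJ)/def2-SVP//B3LYP-D3(BJ)/def2-SVP in the gas phase, in electronic energy, above the separated molecules. For the two sides, it arrives at a reaction energy of -35.0 kcal/mol at PBE0-D3(BJ)/def2-SVP//B3LYP-D3(BJ)/def2-SVP in the gas phase, in electronic energy, between the separate, relaxed molecules of the two sides. Going from B3LYP-D3(BJ)/def2-SVP to PBE0-D3(BJ)/def2-SVP//B3LYP-D3(BJ)/def2-SVP, in electronic energy in the gas phase, lowers the barrier, counted from the separated molecules, by 1.8 kcal/mol. The remaining level exchanges both functional and basis set, again as a single point on those structures. It delivers a 21.9 kcal/mol barrier at ωB97M-V/def2-TZVP//B3LYP-D3(BJ)/def2-SVP in the gas phase, in electronic energy, above the separated molecules. For the two sides, the computed result is a reaction energy of -29.4 kcal/mol at ωB97M-V/def2-TZVP//B3LYP-D3(BJ)/def2-SVP in the gas phase, in electronic energy, between the separate, relaxed molecules of the two sides. Going from B3LYP-D3(BJ)/def2-SVP to ωB97M-V/def2-TZVP//B3LYP-D3(BJ)/def2-SVP, in electronic energy in the gas phase, raises the barrier, counted from the separated molecules, by 4.4 kcal/mol.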